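`N#Cc1cccc([C:2](c2cccc(C#N)c2)=[O+:1][O-:9])c1.[OH2:4]`

What sits on C2, the carbon at the centre of this case? You will find two benzene rings there, and each ring carries a cyano group meta to C2. C2 is also joined by a double bond to O1, which bears a formal positive charge. O1 in turn carries O9, which bears a formal negative charge. The other reactant is water, `[OH2:4]`, in which O4 carries H4 and one further hydrogen. Now read the whole step as drawn: `N#Cc1cccc([C:2](c2cccc(C#N)c2)=[O+:1][O-:9])c1.[OH2:4]>>N#Cc1cccc([C:2](c2cccc(C#N)c2)([O:1][OH:9])[OH:4])c1`. The step drawn here, read from left to right, is an addition of the O-H bond of a single water or alcohol molecule across a carbonyl oxide, computed in the gas phase.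

What do you find on the product side? There is one molecule, `N#Cc1cccc([C:2]([OH:4])([O:1][OH:9])c2cccc(C#N)c2)c1`, and neither O1 nor O9 bears a formal charge in it. Which bonds are new? C2-O4 forms, joining the water oxygen to the carbon that carries the two rings. O9-H4 forms as well, at the oxygen that ended the carbonyl oxide unit. And which bond is gone? O4-H4 breaks, as H4 passes from O4 to O9. What has become of the link between C2 and O1? C2-O1 drops to a single bond. Count the bonds at C2 in the product and you reach four single bonds: one to each ring, one to O1 and one to O4. O4 keeps its other hydrogen and stands on C2 as a hydroxy group. O1, O9 and H4 form a hydroperoxy group on the same carbon.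

The energies are electronic, in the gas phase; reaction energies are differences between the separate, relaxed molecules of the two sides; one set of geometries, optimised at B3LYP-D3(BJ)/def2-SVP, serves both levels. At M06-2X/def2-TZVP this step's reaction energy is -46.0 kcal/mol; at ωB97M-V/def2-TZVP it is -45.5 kcal/mol; that is a shift of +0.5 kcal/mol. In this class, with 95 steps counted, the median shift is +1.6 kcal/mol and eight of ten fall between +0.5 kcal/mol and +2.2 kcal/mol; among those counted, this step lies at the lower end of that span. For a further step in this class, add 1.6 kcal/mol to the value at M06-2X/def2-TZVP, and the result estimates that step's reaction energy at ωB97M-V/def2-TZVP; 1.1 kcal/mol is the margin (how far that span reaches from its median); that margin is on the change of level alone. Applied to this step, the rule turns -46.0 kcal/mol into -44.4 kcal/mol (plus 1.6 kcal/mol), against -45.5 kcal/mol at ωB97M-V/def2-TZVP, a gap of 1.1 kcal/mol, inside the margin.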